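`C[C:6]1=[C:9](C(=O)C(F)(F)F)[C@@H:3]2CC[C@H:2]1[C:4]2=[O:7]`

Which bonds have to be made and broken at C2, C3, C4, C6, C9 and O7 in `C[C:6]1=[C:9](C(=O)C(F)(F)F)[C@@H:3]2CC[C@H:2]1[C:4]2=[O:7]>>C[C:6]1=[CH:2]CC[CH:3]=[C:9]1C(=O)C(F)(F)F.[C-:4]#[O+:7]`?

The step drawn here, read from left to right, is a cheletropic loss of carbon monoxide from a cyclic ketone to a diene.

What is the reactant? It is a bridged bicyclic ketone. A six-membered ring runs through C2, C6, C9, C3 and two methylene groups, and C2 and C3 are its bridgeheads, each bearing one hydrogen. The carbonyl carbon C4 spans them as a one-atom bridge, with O7 doubly bonded to it. C4 closes two five-membered rings, one through C6 and C9, the other through the methylene groups.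

What stands on the alkene carbons? C6 and C9 are joined by a double bond. C6 carries a methyl group. C9 carries a trifluoroacetyl group, whose own carbonyl takes no part in the bond changes as drawn.

What leaves? C3-C4 breaks and C2-C4 breaks: these are the two single bonds that hold the bridge in place. C4 and O7 depart as one molecule of carbon monoxide, in which C4-O7 rises to a triple bond, drawn with a formal negative charge on C4 and a formal positive charge on O7.

What is new in the ring left behind? C3-C9 rises to a double bond, C6-C2 rises to a double bond, and C9-C6 drops to a single bond. The six-membered ring is now a diene with no bridge, and its two inner diene carbons bear the methyl group on C6 and the trifluoroacetyl group on C9.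

Gas phase, electronic energies, barriers from the reactant at its lowest located minimum; the geometries come from B3LYP-D3(BJ)/def2-SVP. From B3LYP/def2-SVP to B3LYP-D3(BJ)/def2-SVP this step's barrier goes from 36.2 kcal/mol to 35.6 kcal/mol: by -0.6 kcal/mol. Over 378 steps of the class, computed alike, that change has a median of -1.1 kcal/mol; its middle eight tenths run from -1.8 kcal/mol to -0.6 kcal/mol: this step lies at the upper edge of that span. What to allow for on a next step of this class computed alike: 0.7 kcal/mol around the barrier at B3LYP/def2-SVP with the class's median added, as in eight of ten or more of these steps. On this step itself 36.2 kcal/mol with the median added gives 35.1 kcal/mol, 0.5 kcal/mol from the 35.6 kcal/mol at B3LYP-D3(BJ)/def2-SVP: within that allowance.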